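The arene drawn as `CC(=O)O[c:10]1[cH:8]cc[c:3]([O:2][CH2:11][CH:5]=[CH2:9])[cH:4]1` carries two oxygen substituents: the allyl ether oxygen O2 on C3 and the acetoxy group on C10. C4, a ring carbon bearing hydrogen, is bonded to both C3 and C10, so it stands between the two substituents. C8, also bearing hydrogen, is the other ring neighbour of C10. In the allyl chain, O2 is bonded to the methylene carbon C11, C11 is bonded to C5, and C5 carries the terminal methylene carbon C9 through a double bond. The other side of the reaction is drawn as `CC(=O)O[C:10]1=[CH:8]C=C[C:3](=[O:2])[C@H:4]1[CH2:9][CH:5]=[CH2:11]`.

What has changed across the arrow? C4-C9 forms and O2-C11 breaks. The allyl chain has thus passed from oxygen to a ring carbon with its ends exchanged: C9, the terminal carbon of the reactant, is now attached to the ring, and C11, once attached to oxygen, is now the terminal methylene carbon. This is the connectivity of a Claisen rearrangement, here at the ring position between the two oxygen substituents. Within the chain, C11-C5 rises to a double bond and C5-C9 drops to a single bond. C3-O2 rises to a double bond, which makes C3 a ketone carbon, and C4-C3 drops to a single bond.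

The six-membered carbon ring of the product is a cyclohexadienone. C4 is now a saturated carbon bearing hydrogen and the allyl chain, and the acetoxy group remains on C10. At the saddle point, C3, O2, C11, C5, C9 and C4 form a ring of six atoms with a boat shape. Outside that ring lie two further bond changes: C10-C4 drops to a single bond, and C8-C10 rises to a double bond.

How high is the barrier to this reorganisation?

Each number in a solvent rests on single points at the gas-phase geometries, in electronic energy at B3LYP-D3(BJ)/def2-SVP, and is set against the gas phase; the barrier is counted from the minimum at the reactant end of the path; up to 0.5 kcal/mol counts as about the same. For this rearrangement, the calculation gives a barrier of 36.7 kcal/mol in the gas phase. For acetonitrile, the conductor-like model lowers the barrier by 1.9 kcal/mol; SMD lowers it by 1.5 kcal/mol. For toluene, the conductor-like model lowers the barrier by 1.0 kcal/mol; SMD lowers it by 0.8 kcal/mol. Of the two solvents in the conductor-like model, acetonitrile gives the lower barrier, by 0.9 kcal/mol. The charges are IAO charges. The labelled atoms are the ring carbons C3, C4, C8 and C10, the ether oxygen O2 and the allyl carbons C11, C5 and C9; at them C4-C9 forms, O2-C11 breaks, and C3-O2, C11-C5, C4-C3, C5-C9, C10-C4 and C8-C10 change in bond order. The labelled atoms bear 0.21 e more charge, whatever its sign, at the transition state than at the reactant end of the path. In every 100 steps computed alike whose labelled atoms bear over 0.10 e more charge, signs aside, at the transition state, acetonitrile in the conductor-like model lowers the barrier in 64, raises it in 16 and leaves it about the same in 20: this step belongs to the 64 with the lower barrier; in SMD acetonitrile lowers this step's barrier.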